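The part that moves in each molecule here is one single bond between a five-membered ring and a six-membered ring, each ring sitting in a fused aromatic system. In `c1(OC)ccc[c:3]2c1n(CCCC)[cH:7][c:1]2-[c:2]1[c:6]2[cH:5]cccc2cc[cH:8]1`, case A, that bond is C2-C1, a carbon-carbon link from a naphthalene to an indole that has a butyl group on its nitrogen and a methoxy group on its benzene ring. In `c1(ccccc1)CCSCc1c[n:18][c:13]2[c:14]([cH:15]c(C)cn21)-[n:9]1[c:12]2c(ccc[cH:11]2)c[cH:10]1`, case B, it is N9-C14, a nitrogen-carbon link from an indole nitrogen to a fused imidazole and pyridine pair that shares a ring nitrogen and carries a methyl group and a side chain ending, through sulfur, in a phenyl group. Each shows the passage of two joined aromatic rings through one plane. What differs at the moving part is the axis atom in the five-membered ring, carbon C1 in case A against nitrogen N9 in case B, and case B alone places a ring nitrogen, N18, on the flanking atom C13. The origin of both energies and geometries is OrbMol v2, a neural network potential.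

Around C2-C1 of case A, C3 belongs to a fused ring, C7 bears a hydrogen, C6 belongs to a fused ring and C8 bears a hydrogen. Going through the plane brings C6 of case A past C7 and C8 past C3. The angle between the two ring planes of case A is about 50° at the start, 5° at the saddle point and about 55° at the end. On that edge H7 sits on C7 itself, whereas H5 sits on the carbon bonded to C6, in the naphthalene ring that lacks C2. Where C6 of case A passes C7, the nearest approach is H5···H7 at 1.71 Å. The potential was built to copy ωB97M-V with def2-TZVPD.

Next to the axis of case B, C13 belongs to a fused ring, C15 bears a hydrogen, C12 belongs to a fused ring and C10 bears a hydrogen. In the flat form of case B C12 lines up with C15, and C10 with C13. The twist about N9-C14 of case B reads 3° at the saddle, against about 35° at the start and about 35° at the end. The dihedral angle C12-N9-C14-C13 of case B measures -175° at the saddle point. Here H15 sits on C15 itself, and H11 sits on the carbon bonded to C12, in the benzene ring of the indole. Where C12 of case B passes C15, H11···H15 closes to 1.69 Å at the transition state. On the edge where C10 of case B faces C13, the closest contact at the saddle point is H10···N18 at 2.04 Å. At the transition state N9-C14 of case B comes to 1.41 Å; it is 1.40 Å at the start and 1.40 Å at the end. The angle N9-C14-C15 of case B goes from 122° at the start to 123° at the saddle and to 123° at the end.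

The scale is gas-phase electronic energy, from the first minimum. The energy profiles give a climb of 11.1 kcal/mol to the saddle point for case A and a 4.5 kcal/mol barrier for case B. One starting conformer of each molecule was followed. End minus start of case A is 0.3 kcal/mol, too little to call one the lower. The end of case B lies at 0.4 kcal/mol against the start, which counts as level. One way over the top was computed per molecule, and others may exist. The comparison sets the carbon-carbon axis of the one against the nitrogen-carbon axis of the other. From case B to case A the barrier goes up by 6.6 kcal/mol. Away from the axis, the two carry separate substituents: butyl and methoxy groups on one, a methyl group and the sulfur chain on the other. These are different molecules, so a gap in barrier need not come from the axis alone.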